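A forecaster working from the structures alone could see how the atoms are joined and which bonds change; no energy, distance or charge from the calculation was in view. The step as drawn is `CC[C:1](=O)[O:4]/[C:8](C)=[N:7]/c1ccc(Cl)cc1>>CC[C:1](=O)[N:7](c1ccc(Cl)cc1)[C:8](C)=[O:4]`. As drawn, from left to right, this step is a Mumm rearrangement.

In the reactant, C1 carries the ethyl group and its carbonyl oxygen and is joined through O4 to C8. C8 carries a methyl group and is double-bonded to N7, which bears the chlorophenyl ring. N7-C1 forms and O4-C1 breaks, so the acyl group on C1 passes from O4 to N7. C8-O4 rises to a double bond and C8-N7 drops to a single bond. In the product, N7 carries the aryl ring and both carbonyl carbons. The drawing leaves three questions open: how high the barrier stands, how long the two changing bonds are at the transition state, and where that transition state lies along the path.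

The forecaster reasoned that the lone pair on N7 would be partly delocalised into the chlorophenyl ring, which would make N7 a poor nucleophile. It expected the para chlorine to pull further electron density away. The ethyl group on C1 should act as a mild donor and should slightly disfavour attack at that carbonyl. The forecaster pictured a concerted shift of the acyl group, and it expected some relief in the barrier as O4 became a carbonyl oxygen. At the transition state both partial bonds would be long and comparable, and N7-C1 should be somewhat the longer. The forecaster assumed that bonds to nitrogen ran intrinsically longer. It expected the energy released by the step to pull the transition state slightly toward the reactant side. It reasoned that the tight geometry would keep both bond changes under way together, and it concluded that the transition state would be central.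

What follows comes from the calculation, and the setting, unless another is named: electronic energy, ωB97M-V/def2-TZVP//B3LYP-D3(BJ)/def2-SVP, the gas phase, with a barrier measured from the minimum at the reactant end of the path. The climb to the transition state comes out as an 18.0 kcal/mol barrier above the minimum at the reactant end of the path, in electronic energy at ωB97M-V/def2-TZVP//B3LYP-D3(BJ)/def2-SVP in the gas phase. The blind forecast of 29.0 kcal/mol for the barrier in electronic energy above the minimum at the reactant end of the path at ωB97M-V/def2-TZVP//B3LYP-D3(BJ)/def2-SVP in the gas phase came out 11.0 kcal/mol too high. The step as a whole comes to a reaction energy of -13.4 kcal/mol between the minima at the two ends of the path, in electronic energy at ωB97M-V/def2-TZVP//B3LYP-D3(BJ)/def2-SVP in the gas phase.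

The geometry can now be followed along the path. The path opens with an O4-C1 distance of 1.41 Å at the reactant end of the path, and the transition state shows an O4-C1 distance of 1.79 Å at the transition state. The forecast of 1.72 Å for O4-C1 came out 0.07 Å too short, which counts as a hit. For the new bond, the optimised structure of the transition state has an N7-C1 distance of 1.91 Å. The forecast of 1.90 Å for N7-C1 came out 0.01 Å too short, which counts as a hit. The path closes with an N7-C1 distance of 1.43 Å at the product end of the path.

For the electronic picture, charges are IAO charges and bond orders are Wiberg bond orders in the IAO basis, at B3LYP-D3(BJ)/def2-SVP. On O4 the calculation places -0.33 e on O4 at the reactant end of the path, then -0.43 e on O4 at the transition state. N7 carries -0.33 e on N7 at the reactant end of the path, then -0.28 e on N7 at the transition state. C1 has 0.54 e on C1 at the reactant end of the path, then 0.50 e on C1 at the transition state.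

The bonds themselves remain. The transition state has a bond order of 0.41 for N7-C1 and a bond order of 0.45 for O4-C1. Its C8 bonds stand at a bond order of 1.34 for C8-O4 and a bond order of 1.48 for C8-N7. How far have the two reacting bonds come? N7-C1 has made 38% of its change in bond order, and O4-C1 has made 51% of its change in bond order. On average the two forming and breaking bonds stand at 45% of their change in bond order, with a synchronicity of 0.86 at the transition state. The blind forecast that the transition state would be central holds: the transition state is central.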